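`[CH2:6]=[CH:4][O-:9].C[C:10](=[CH2:5])[C:2](=O)[N:1](C)C`

One bond has to be made, C6-C5, and no bond has to be broken outright: `[CH2:6]=[CH:4][O-:9].C[C:10](=[CH2:5])[C:2](=O)[N:1](C)C>>C/[C:10]([CH2:5][CH2:6][CH:4]=[O:9])=[C:2](\[O-])[N:1](C)C`. The rest is a change of bond orders along a chain of atoms. On the left, C6 is the methylene end of `[CH2:6]=[CH:4][O-:9]`: it carries a double bond to C4, and C4 carries O9, the atom with the negative charge. C4 bears one hydrogen on both sides of the arrow, and O9 is bonded to C4 alone. The other partner, `C[C:10](=[CH2:5])[C:2](=O)[N:1](C)C`, has its methylene end at C5, doubly bonded to C10. C10 also bears a methyl group and is joined to C2, the carbonyl carbon of the dimethylamide group, and N1 carries two methyl groups on both sides of the arrow. On the right, in `C/[C:10]([CH2:5][CH2:6][CH:4]=[O:9])=[C:2](\[O-])[N:1](C)C`, C5 and C6 stand as two methylene groups in a chain between C10 and C4. Reading the drawn structures from O9 to C2, C4-O9 rises to a double bond, C6-C4 drops to a single bond, C5-C10 drops to a single bond, C10-C2 rises to a double bond and the bond from C2 to its oxygen drops to a single bond. The negative charge, drawn on O9 on the left, is drawn on the oxygen of C2 on the right. The drawn product has C10-C2 as its carbon-carbon double bond, with the methyl group and the new chain on C10, and the oxygen and N1 on C2.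

As drawn, from left to right, this step is a Michael addition of an enolate or phenolate through carbon.

The drawing alone leaves open how the path runs between these two structures. For the energies along it, unless something else is named, an energy here is an electronic energy at B3LYP-D3(BJ)/ma-def2-SVP (with p functions on hydrogen) in a conductor-like polarizable continuum model of dimethyl sulfoxide, and a barrier is counted from the complex of the two partners; the geometries were optimised in that medium too. Bond orders are Wiberg bond orders in the IAO basis. The path has a single stage.

Where does the transition state lie? The transition state lies at 63% of the stretch of the path in which the bonds change. The bond to look at there is C6-C5, between the two methylene ends. 63% into the stretch of the path in which the bonds change, the electronic energy at B3LYP-D3(BJ)/ma-def2-SVP (with p functions on hydrogen) in a conductor-like polarizable continuum model of dimethyl sulfoxide stands at 16.5 kcal/mol above the complex of the two partners; C6-C5 is 2.08 Å long (bond order 0.48).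

How high is the barrier? The computed climb is a barrier in electronic energy above the complex of the two partners at B3LYP-D3(BJ)/ma-def2-SVP (with p functions on hydrogen) in a conductor-like polarizable continuum model of dimethyl sulfoxide that comes to 16.5 kcal/mol. Beside it stands a barrier in electronic energy above the complex of the two partners at ωB97M-V/def2-TZVP//B3LYP-D3(BJ)/ma-def2-SVP (with p functions on hydrogen) in a conductor-like polarizable continuum model of dimethyl sulfoxide that comes to 21.7 kcal/mol.

How far has the bond change come at the transition state? Judged by how far the bond change has come at the transition state, 50% (under 40% early, over 60% late), the transition state is central; the per cent of the stretch says where it lies on the way, which is another measure. And where along the stretch does C6-C5 reach the midpoint of its change? C6-C5 reaches half of its change at 64% of the stretch of the path in which the bonds change.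

C6 and C5 remain the atoms to look at. 99% into the stretch of the path in which the bonds change, the electronic energy at B3LYP-D3(BJ)/ma-def2-SVP (with p functions on hydrogen) in a conductor-like polarizable continuum model of dimethyl sulfoxide stands at 7.9 kcal/mol above the complex of the two partners; C6-C5 is 1.64 Å long (bond order 0.91). The point at 99% of that stretch is not the path's end: its energy stands 4.4 kcal/mol above the minimum at the product end of the path. The calculation gives a reaction energy in electronic energy between the minima at the two ends of the path at B3LYP-D3(BJ)/ma-def2-SVP (with p functions on hydrogen) in a conductor-like polarizable continuum model of dimethyl sulfoxide that comes to 3.5 kcal/mol.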